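I start with what is drawn. In `CC(C=O)O[C-:7]=[NH2+:4]` the carbon C7 carries a formal negative charge. It has two neighbours: an ether oxygen on one side and N4 on the other. N4 is drawn with a double bond to C7, two hydrogens and a formal positive charge. The ether oxygen leads on to a carbon that bears a methyl group and an aldehyde group. Those groups stay as they are. The other molecule is `[H][H]`, just Ha and Hb.

Now the product, `CC(C=O)O[CH2:7][NH2:4]`. C7 holds both hydrogens. So C7-Ha forms. C7-Hb forms. Ha-Hb breaks. C7-N4 drops to a single bond, and both formal charges are gone. At the saddle point the reacting atoms C7, Ha and Hb form a ring of three atoms. I commit to that: one carbon takes up both ends of the hydrogen molecule in the same step.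

The saddle point and the minima on both sides were optimised at B3LYP-D3(BJ)/def2-SVP. The other levels are single points on those geometries. Before any energy I fix the convention: what follows is electronic energy at B3LYP-D3(BJ)/def2-SVP in the gas phase wherever nothing else is named, with each barrier counted from the separated molecules.

My questions are these. How much does the barrier move when I leave the level of the geometries? Which way does it move each time? How high does it stand at each level?

I take the shifts one by one, staying with the same basis set to begin with. Set against B3LYP-D3(BJ)/def2-SVP, B3LYP/def2-SVP//B3LYP-D3(BJ)/def2-SVP raises the barrier, counted from the separated molecules, by 2.3 kcal/mol, both in electronic energy in the gas phase. Next I go over to the triple-zeta levels. Set against B3LYP-D3(BJ)/def2-SVP, M06-2X/def2-TZVP//B3LYP-D3(BJ)/def2-SVP raises the barrier, counted from the separated molecules, by 9.4 kcal/mol, both in electronic energy in the gas phase. Then the remaining level. Set against B3LYP-D3(BJ)/def2-SVP, ωB97M-V/def2-TZVP//B3LYP-D3(BJ)/def2-SVP raises the barrier, counted from the separated molecules, by 8.7 kcal/mol, both in electronic energy in the gas phase.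

Now the barriers themselves, in the same order. The calculation gives a barrier of 32.0 kcal/mol in electronic energy above the separated molecules at B3LYP-D3(BJ)/def2-SVP in the gas phase. Beside it the calculation places a barrier of 34.3 kcal/mol in electronic energy above the separated molecules at B3LYP/def2-SVP//B3LYP-D3(BJ)/def2-SVP in the gas phase. After that the calculation gives a barrier of 41.4 kcal/mol in electronic energy above the separated molecules at M06-2X/def2-TZVP//B3LYP-D3(BJ)/def2-SVP in the gas phase. For the remaining level the calculation gives a barrier of 40.7 kcal/mol in electronic energy above the separated molecules at ωB97M-V/def2-TZVP//B3LYP-D3(BJ)/def2-SVP in the gas phase.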